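Exam question: for the step `C/[CH:1]=[CH:6]/[CH:2]=[CH2:9].O=C1C[C:4](=[CH2:8])C(=O)O1>>C[C@H:1]1[CH:6]=[CH:2][CH2:9][C@@:4]2(CC(=O)OC2=O)[CH2:8]1`, how high is the barrier, how long are the two forming bonds at the transition state, and how far along the path does that transition state stand?

The forecaster's first thought on seeing the structures was that the two new bonds should be quite unequal. The step drawn here, read from left to right, is a Diels-Alder reaction. Partner A is `[CH2:9]=[CH:2]/[CH:6]=[CH:1]/C`, which bears C1, C2, C6 and C9, and partner B is `[CH2:8]=[C:4]1CC(=O)OC1=O`, which bears C4 and C8.

Read from the drawing, C1 is the end of the chain that carries the methyl group, and C9 is the bare methylene at its other end. C4 sits in a five-membered ring with two carbonyl groups and one ring oxygen, between a ring methylene and a ring carbonyl, and C8 is the methylene joined to it by the exocyclic double bond. The two bonds that form are C1-C8 and C9-C4, so a new six-membered ring closes through C1, C6, C2, C9, C4 and C8. C2-C6 rises to a double bond, while C9-C2, C6-C1 and C4-C8 each drop to a single bond. In the product, C4 is the one carbon shared by both rings.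

The forecaster reasoned that the terminal methylene C8 would carry the greater share of the developing bonding. It reasoned that C4 would be the poorer site, since it would become quaternary between the ring methylene and the carbonyl. C1-C8 should therefore be the short forming bond at the transition state, and C9-C4 should stay considerably longer. The forecaster thought that the methyl group on C1 would leave this ordering unchanged. For the barrier, the forecaster judged the alkene to be moderately activated. It reasoned that the orientation of the methyl group relative to C4 would give a polarization match short of the best one, which should raise the barrier somewhat. Bringing two molecules together should add an entropy cost as well. The forecaster concluded that one short and one long bond of this kind should place the transition state at a central position along the path.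

Now the calculation, beginning with the geometry. The optimised structure at the top of the path has a single imaginary frequency of 443i cm-1. The path runs in one stage. Of the stretching of the two forming bonds in the imaginary mode, C1-C8 makes up 57%.

At the transition state the calculation shows a C1-C8 distance of 2.10 Å at the transition state, against a C1-C8 distance of 1.55 Å at the product end of the path. The blind forecast of 2.15 Å for C1-C8 at the transition state was 0.05 Å too long, which counts as a hit. The other forming bond has a C9-C4 distance of 2.43 Å, against a C9-C4 distance of 1.56 Å at the product end of the path. The blind forecast of 2.50 Å for C9-C4 at the transition state was 0.07 Å too long, which counts as a hit.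

The next matter is bonding. Here bond orders are Wiberg bond orders in the IAO basis, at B3LYP-D3(BJ)/def2-SVP. The optimised structure carries C1-C8 with a bond order of 0.44 at the transition state and C9-C4 with a bond order of 0.27. Along the carbon chain of partner A stand C2-C6 with a bond order of 1.38, C9-C2 with a bond order of 1.55 and C6-C1 with a bond order of 1.42. The exocyclic bond of partner B has C4-C8 with a bond order of 1.43. Measured along the whole path, C1-C8 stands at 44% of its change in bond order, and C9-C4 stands at 28% of its change in bond order. On average the two forming bonds stand at 36% of their change in bond order, with a synchronicity of 0.77 at the transition state. The blind forecast that the transition state would be central does not hold: the saddle point is early.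

That leaves the energies. For these, barriers are counted from the separated molecules; unless something else is named they are given in free energy (harmonic, 1 atm), in the gas phase, at ωB97M-V/def2-TZVP//B3LYP-D3(BJ)/def2-SVP. Over the whole step the calculation has a reaction energy in free energy (harmonic, 1 atm) between the separate, relaxed molecules of the two sides at ωB97M-V/def2-TZVP//B3LYP-D3(BJ)/def2-SVP in the gas phase that comes to -25.2 kcal/mol.

The frontier orbitals come next. Partner A has the HOMO of partner A at -6.2 eV at B3LYP-D3(BJ)/def2-SVP and the LUMO of partner A at -0.8 eV at B3LYP-D3(BJ)/def2-SVP. Partner B has the HOMO of partner B at -8.0 eV at B3LYP-D3(BJ)/def2-SVP and the LUMO of partner B at -2.3 eV at B3LYP-D3(BJ)/def2-SVP. Between the two molecules, the gap from the HOMO of partner B to the LUMO of partner A at B3LYP-D3(BJ)/def2-SVP, 7.2 eV, is larger than the gap from the HOMO of partner A to the LUMO of partner B at B3LYP-D3(BJ)/def2-SVP, 3.9 eV.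

Both molecules must change shape to reach the transition state, and the electronic distortion energy of partner B at B3LYP-D3(BJ)/def2-SVP in the gas phase, 11.1 kcal/mol, is smaller than that of partner A, 19.7 kcal/mol. Against that cost stands an electronic interaction energy of -20.9 kcal/mol between the two distorted partners at the transition state at B3LYP-D3(BJ)/def2-SVP in the gas phase. The 19.7 kcal/mol of electronic energy to distort partner A, the 11.1 kcal/mol of electronic energy to distort partner B and the electronic interaction energy of -20.9 kcal/mol between them add up to the barrier of 9.9 kcal/mol in electronic energy above the separated molecules at B3LYP-D3(BJ)/def2-SVP in the gas phase.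

In free energy, the quantity the question asks for, the calculation arrives at a barrier in free energy (harmonic, 1 atm) above the separated molecules at ωB97M-V/def2-TZVP//B3LYP-D3(BJ)/def2-SVP in the gas phase that comes to 31.9 kcal/mol. The blind forecast of 30.0 kcal/mol for the barrier in free energy (harmonic, 1 atm) above the separated molecules at ωB97M-V/def2-TZVP//B3LYP-D3(BJ)/def2-SVP in the gas phase was 1.9 kcal/mol too low, which counts as a hit.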